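Which bonds change when this ring gives up its two nitrogens, and what does the step cost?

Begin with the groups on the reacting atoms in `FC(F)(F)[C:5]1=[CH:4][C@@H:6](c2ccccc2)[N:1]=[N:2][CH2:3]1>>FC(F)(F)[C:5](/[CH:4]=[CH:6]\c1ccccc1)=[CH2:3].[N:1]#[N:2]`. A phenyl group sits on C6, which also bears one hydrogen and is the stereocentre of the reactant. A trifluoromethyl group sits on C5. C4 bears one hydrogen, and C3 is a methylene carbon bearing two. N1 and N2 carry no substituent beyond their ring bonds.

The step drawn here, read from left to right, is a retro-Diels-Alder loss of dinitrogen from a 3,6-dihydropyridazine to a diene.

Now take the reactant by itself. It is one six-membered ring holding four carbons and two nitrogens, with a phenyl group and a trifluoromethyl group as its substituents. Go round it by the labels: N1 is double-bonded to N2, N2 is singly bonded to C3, C3 to C5, C5 is double-bonded to C4, C4 is singly bonded to C6, and C6 is singly bonded to N1, which completes the ring.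

Each nitrogen is attached to one ring carbon, and those two links are the bonds that go. C6-N1 breaks. C3-N2 breaks. The ring opens with them. No bond forms between atoms that were apart in the reactant; every other change is a change of order between atoms already joined. N2-N1 rises to a triple bond, and the two nitrogens leave as dinitrogen, `N#N`. C4-C5 drops to a single bond. C6-C4 rises to a double bond. C5-C3 rises to a double bond.

What is new in the other product, `[CH2:3]=[C:5](/[CH:4]=[CH:6]\c1ccccc1)C(F)(F)F`, is an open chain with two double bonds: C3 is now a methylene end, C5 bears the trifluoromethyl group, and C6 bears the phenyl group and one hydrogen on a double bond drawn cis, with C5 and the phenyl group on the same side.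

Counted from the reactant at its lowest located minimum; in this class one molecule passes through the saddle point; all at B3LYP-D3(BJ)/def2-SVP, geometries and harmonic frequencies too, as an ideal gas at 298.15 K and 1 atm. From electronic to Gibbs free energy a barrier adds three changes: zero-point energy, thermal enthalpy, and entropy times minus the temperature. 8.9 kcal/mol in electronic energy, 7.2 kcal/mol in free energy: a correction of -1.7 kcal/mol. Over 337 counted reactions of the class: a median of -1.9 kcal/mol, -2.3 kcal/mol to -1.3 kcal/mol for four in five; here it lies inside that range. What to try on a further reaction of the class: take off 1.9 kcal/mol, allow a margin of 0.6 kcal/mol; at least four cases in five stayed inside that. Here: 8.9 kcal/mol less 1.9 kcal/mol leaves 7.0 kcal/mol, against 7.2 kcal/mol computed: 0.2 kcal/mol apart, inside the margin.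

How often such an estimate holds was counted on some computed cases of the class; for further cases it may hold less often.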